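`C=C/[CH:8]=[CH:1]\[CH:7]=[CH:6]/[CH2:9]Cc1ccccc1>>C=C[CH2:8]/[CH:1]=[CH:7]\[CH:6]=[CH:9]\Cc1ccccc1`

`C=C/[CH:8]=[CH:1]\[CH:7]=[CH:6]/[CH2:9]c1ccoc1>>C=C[CH2:8]/[CH:1]=[CH:7]\[CH:6]=[CH:9]\c1ccoc1`

The two reactions drawn here belong to one class: read from left to right, each is a [1,5]-sigmatropic hydrogen shift.

One change separates the two structures: the group on C9. In the benzyl member, C9 carries a methylene that bears a phenyl ring; in the 3-furyl member, C9 carries a furan ring directly, through one of its ring carbons. Everything else in the reactants is drawn the same, so here is the shared chain, for my own later use. Each reactant is an open-chain triene with its three double bonds in conjugation. Walking along it: a vinyl group, then C8, C1, C7, C6 and C9. The double bonds in the middle are C1-C8 and C6-C7, and C9 is saturated, with H9 and one other hydrogen on it. The changed group sits right on an atom that loses a bond: H9-C9 breaks, and H9-C8 forms. Along the chain, C1-C8 and C6-C7 each drop to a single bond, while C7-C1 and C9-C6 each rise to a double bond. Each product is again an open chain: C8 is now saturated and holds the former H9, with the vinyl group on one side and a diene running from C1 to C9 on the other. The benzyl or 3-furyl group stays on C9, now a doubly bonded carbon.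

Which barrier is the lower is said only for gaps over 1.0 kcal/mol; no structure is optimised anew for the other kind of energy: geometries and harmonic frequencies are those of B3LYP-D3(BJ)/def2-SVP; either member's barrier starts from the reactant at its lowest located minimum; the numbers compared are barriers at B3LYP-D3(BJ)/def2-SVP in the gas phase; the free energies are for 298.15 K, each molecule taken as an ideal gas at 1 atm.

The benzyl member comes to a barrier of 41.3 kcal/mol in electronic energy, the 3-furyl member to one of 36.4 kcal/mol; between the two lies a gap of 4.9 kcal/mol, the 3-furyl member being the lower.

In free energy the barrier is 37.2 kcal/mol for the benzyl member and 35.0 kcal/mol for the 3-furyl member; between the two lies a gap of 2.2 kcal/mol, the 3-furyl member being the lower.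

The change from electronic energy to free energy moves the benzyl member's barrier by -4.1 kcal/mol and the 3-furyl member's by -1.4 kcal/mol: the gap (the 3-furyl member's barrier less the benzyl member's) goes from -4.9 kcal/mol to -2.2 kcal/mol and so moves by 2.7 kcal/mol.

With 243 pairs of 139 reactions of this class counted, the sizes of the moves have these medians: 1.7 kcal/mol for a barrier, 0.3 kcal/mol for a gap; for eight of ten gaps the move is 0.7 kcal/mol or less; of the 113 pairs with a called gap in electronic energy the order is the same in free energy for 102, the other way round for none and too close to call for 11; this pair is among those counted.

With a further pair of the class in view, what the gap is in electronic energy serves as the estimate in free energy, and eight of ten stay within 0.7 kcal/mol of that; a single barrier is another matter: its median move, 1.7 kcal/mol, is at least twice the gap's, 0.3 kcal/mol; none of these numbers says how accurate the harmonic treatment is.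

This pair's gap moves by 2.7 kcal/mol, beyond the allowance of 0.7 kcal/mol; and the order stands: the lower barrier is the 3-furyl member's in electronic energy and in free energy.

How often such an estimate holds was counted on some computed cases of the class; for further cases it may hold less often.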